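The bonds to be made and broken can be read from `CC/[N:4]=[C:8](\C)[N:1](C)[C:6](=O)CC(=O)OC>>CC[N:4](/[C:8](C)=[N:1]/C)[C:6](=O)CC(=O)OC`. C6-N4 forms. C6-N1 breaks. As drawn, from left to right, this step is a 1,3-shift of an acyl group between the two nitrogens of an amidine. The reactant `CC/[N:4]=[C:8](\C)[N:1](C)[C:6](=O)CC(=O)OC` carries its acyl group on N1. C6 is the carbonyl carbon of that group, and its remaining substituent is a methylene group joined to the carbonyl carbon of a methyl ester group. N1 also bears a methyl group and is joined to C8 by a single bond. C8 bears a methyl group of its own and is joined by a double bond to N4, whose other substituent is an ethyl group. In the product `CC[N:4]([C:6](=O)CC(=O)OC)/[C:8](C)=[N:1]/C`, C6 is bonded to N4, which thereby bears the ethyl group and the acyl group and is an amide nitrogen. N1-C8 rises to a double bond, and C8-N4 drops to a single bond. N1 is left with two substituents, its methyl group and C8, and is drawn as an imine nitrogen. Nothing was optimised in a solvent model: the gas-phase geometries are kept, and the energy in such a model is computed on them as they are; the barriers told here are electronic energies, all at B3LYP-D3(BJ)/def2-SVP; barriers are heights above the reactant at its lowest located minimum. The barrier of this step is 26.9 kcal/mol in the gas phase, 24.0 kcal/mol in a conductor-like polarizable continuum model of acetonitrile; the shift with the change of medium is -2.9 kcal/mol. With 86 steps of this class counted, this change of medium moves the barrier by -2.1 kcal/mol in the median; -3.8 kcal/mol to -0.8 kcal/mol covers eight of ten steps; this step belongs to those counted and lies within that span. Where a further step of this class comes in, the barrier in the gas phase less 2.1 kcal/mol serves as the estimate of the one in the conductor-like model of acetonitrile, plus or minus 1.7 kcal/mol, the farthest that the span runs from its median; such a margin leaves the continuum model's own error aside; with 1.7 kcal/mol of margin on 2.1 kcal/mol, eight cases of ten share the sign of the shift, while its size runs from -3.8 kcal/mol to -0.8 kcal/mol. For the step at hand, 26.9 kcal/mol less 2.1 kcal/mol gives 24.8 kcal/mol, while the conductor-like model of acetonitrile gives 24.0 kcal/mol; the two lie 0.8 kcal/mol apart, inside the margin; with nothing taken off the gap would be 2.9 kcal/mol.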